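`c1ccc([CH:4]=[N+:8]=[N-:5])cc1.[CH:9]#[CH:3]`

Five atoms make up the ring in which the bonds change: C4, N8 and N5 from one molecule, C9 and C3 from the other. Here is the reaction as drawn: `c1ccc([CH:4]=[N+:8]=[N-:5])cc1.[CH:9]#[CH:3]>>c1ccc([C@@H:4]2[N:8]=[N:5][CH:3]=[CH:9]2)cc1`. As drawn, from left to right, this step is a 1,3-dipolar cycloaddition of a diazo compound to an alkyne.

Reading the scheme the way I read any scheme, I start on the left. The molecule there carries a phenyl group on C4. C4 is doubly bonded to N8, and N8 is doubly bonded to the terminal N5. N8 has the formal plus charge and N5 the formal minus charge. The partner is a bare alkyne: C9 and C3, each with one hydrogen, joined by a triple bond.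

On the right, the phenyl group stands on C4 as before, and C4 now carries C9 as well as N8. Two bonds form: C4-C9 and N5-C3. C4-N8 drops to a single bond, and C9-C3 goes from triple to double. The new ring has a double bond between C3 and C9 and another between N5 and N8, and C4 is its one ring atom with four single bonds. The plus and minus charges on N8 and N5 are gone on the right.

The drawing gives me neither a height nor a place on the way. Two things are open: where the transition state lies between the two partners and the ring, and how high it stands. For those I turn to the calculation.

Read every energy as electronic energy at B3LYP-D3(BJ)/def2-SVP in the gas phase unless the sentence names something else, and every barrier as measured from the complex of the two partners. By bond order is meant the Wiberg bond order in the IAO basis.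

Look at the two pairs of atoms that have to join, C4 with C9 and N5 with C3. The point at 1% of the stretch of the path in which the bonds change has an electronic energy at B3LYP-D3(BJ)/def2-SVP in the gas phase of 8.3 kcal/mol above the complex of the two partners, with 2.59 Å for C4-C9 (bond order 0.06), 2.60 Å for N5-C3 (0.06).

Where does the transition state lie? The transition state lies at 32% of the stretch of the path in which the bonds change.

How high does it stand? The calculation gives a barrier of 16.6 kcal/mol above the complex of the two partners, in electronic energy at B3LYP-D3(BJ)/def2-SVP in the gas phase. Right beside it comes a barrier of 18.9 kcal/mol above the complex of the two partners, in electronic energy at ωB97M-V/def2-TZVP//B3LYP-D3(BJ)/def2-SVP in the gas phase.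

How far have the two forming bonds come at the transition state? The two forming bonds have made 27% of their change in bond order at the transition state, on average: by that measure (under 40% early, over 60% late) it is early; where it lies on the way, in per cent of the stretch, is another measure. Along the path the bonds change in one stage.

Now back to the same two pairs, C4 with C9 and N5 with C3. The point at 49% of the stretch of the path in which the bonds change has an electronic energy at B3LYP-D3(BJ)/def2-SVP in the gas phase of 11.1 kcal/mol above the complex of the two partners, with 2.02 Å for C4-C9 (bond order 0.57), 2.13 Å for N5-C3 (0.50). At 49% of that stretch the path is not yet at its end: the energy there lies 56.8 kcal/mol above the minimum at the product end of the path. The calculation gives a -45.7 kcal/mol reaction energy between the minima at the two ends of the path, in electronic energy at B3LYP-D3(BJ)/def2-SVP in the gas phase.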